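The question is this: for the step `CC[C@H](OC(=O)CCNC(=O)[C@@H](CC(O)=O)NC(=O)c1ccc(-[c:11]2[n:5][n:2][c:1](C)[n:10][n:7]2)cc1)C.C1C[CH:3]=[CH:4]1>>C1[C@H:4]2[C@H:3]([C@:1]3([N:10]=[N:7][C@:11]2(c2ccc(C(N[C@H](CC(=O)O)C(=O)NCCC(O[C@@H](CC)C)=O)=O)cc2)[N:5]=[N:2]3)C)C1`, how high does the barrier lie, and how long are C11-C4 and C1-C3 in the transition structure?

The forecaster reasoned that the electron-poor tetrazine ring should act as the diene through C1 and C11. It reasoned that the alkene carbons C3 and C4 should act as the dienophile. The forecaster was given the drawings, the changing bonds, the method and the questions, and no number. The forecaster judged the tetrazine ring to be a very good acceptor. It expected the para amide on the aryl ring to lower the acceptor orbital a little further. The methyl group on C1 should donate slightly and work the other way. The forecaster pictured the cyclobutene alkene as somewhat pre-bent, and it expected that alkene to cost less to distort than an open alkene. The forecaster argued that the barrier should include the partial loss of the dispersion contact between the bound partners. It expected the flexible peptide tail to matter only through that contact. The forecaster concluded with a single figure for the barrier.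

The forecaster expected only a slight difference between the two forming bonds because the two ring carbons were similar. It reasoned that C1 carried only a small methyl group and that C11 carried the larger aryl ring. It argued that attack of the alkene at C1 would let the developing negative charge and spin spread toward C11 and into the aryl ring. The forecaster therefore expected C1-C3 to be slightly the shorter bond and C11-C4 a little the longer one.

This is a cycloaddition of an alkene to a tetrazine, as far as the bicycle that still holds nitrogen.

Coordinates and energies stem from OrbMol v2 (a neural network potential). The potential imitates ωB97M-V/def2-TZVPD. A small network trained on similar steps at the potential's target DFT level corrected geometries and energies alike.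

The scale is gas-phase electronic energy, from the two partners' complex.

This step has an activation barrier of 15.1 kcal/mol. The blind forecast of 16.0 kcal/mol for the barrier lay 0.9 kcal/mol too high. Next comes a -23.5 kcal/mol reaction energy from start to end of the path. The barrier counts from one arrangement and conformer of the partners, and a lower one is not ruled out.

The bonds of the ring come now. Charges and Wiberg bond orders are those of GFN2-xTB. In the drawn structures, two bonds form between the reactants and the product, C11-C4 and C1-C3. In the drawn product, C4-C3 drops to a single bond. C11-N5, C11-N7, N2-C1 and C1-N10 drop to single bonds there as well, and N5-N2 and N10-N7 rise to double bonds.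

At the saddle point, the former alkene bond shows a C4-C3 bond order of 1.52 at the saddle point. The two ring bonds at the aryl-bearing carbon show a C11-N5 bond order of 1.23 and a C11-N7 bond order of 1.24. Those at the methyl-bearing carbon show an N2-C1 bond order of 1.22 and a C1-N10 bond order of 1.23. The two nitrogen-nitrogen bonds show an N5-N2 bond order of 1.54 and an N10-N7 bond order of 1.54. The forming bonds show a C11-C4 bond order of 0.27 and a C1-C3 bond order of 0.31.

The optimised product has C11-C4 at 1.55 Å in the path's last minimum and a C1-C3 distance of 1.54 Å at the product end of the path. The saddle point has C11-C4 measuring 2.19 Å. The guess of 2.28 Å for C11-C4 turned out 0.09 Å too long. For the other forming bond, C11-C4 at the transition state, 2.19 Å, is longer than C1-C3, 2.11 Å. The blind forecast of 2.21 Å for C1-C3 in the transition state proved 0.10 Å too long.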